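Which bonds change in `COC(=O)[C:7](C)=[N+:9]=[N-:6].C[C:2]#[C:3]Br>>COC(=O)[C@:7]1(C)[N:9]=[N:6][C:3](Br)=[C:2]1C`, and what margin do I keep on a further step of this kind?

C7-C2 and N6-C3 are the two bonds that have to be made, and no atom pair loses its bond altogether. As drawn, from left to right, this step is a 1,3-dipolar cycloaddition of a diazo compound to an alkyne. Let us take the partners in turn. The diazo compound is `COC(=O)[C:7](C)=[N+:9]=[N-:6]`: C7 carries a methyl group and the methyl ester group and is doubly bonded to N9, and N9 is doubly bonded to the terminal N6. As drawn, N9 bears a formal positive charge and N6 a formal negative charge. The alkyne is `C[C:2]#[C:3]Br`, with a methyl group on C2 and a bromine atom on C3. The product `COC(=O)[C@:7]1(C)[N:9]=[N:6][C:3](Br)=[C:2]1C` is a neutral five-membered ring of C7, N9, N6, C3 and C2. In it C7-N9 drops to a single bond and C2-C3 drops to a double bond. The two ring nitrogens are doubly bonded to each other, and the formal charges of the diazo unit are gone. C7 is now a stereocentre, drawn with one fixed configuration, and holds four different neighbours: the methyl group, the ester carbon, N9 and C2.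

One set of geometries, optimised at B3LYP-D3(BJ)/def2-SVP, serves both levels; all energies are electronic energies in the gas phase; a reaction energy is the difference between the separate, relaxed molecules of the two sides. This step's reaction energy is -47.0 kcal/mol at M06-2X/def2-TZVP and -53.8 kcal/mol at ωB97M-V/def2-TZVP: a shift of -6.8 kcal/mol. In this class, with 479 steps counted, the median shift is -5.3 kcal/mol, with eight of ten between -6.2 kcal/mol and -4.4 kcal/mol; among those counted, this step lies under that span. For a further step in this class, the estimate of the reaction energy at ωB97M-V/def2-TZVP is the value at M06-2X/def2-TZVP less 5.3 kcal/mol, allowing 0.9 kcal/mol, as far as that span reaches from the median; such a margin covers the move from one level to the other and says nothing of the error left at the second. This step by the rule: -47.0 kcal/mol less 5.3 kcal/mol comes to -52.3 kcal/mol; the value computed at ωB97M-V/def2-TZVP is -53.8 kcal/mol; the difference, 1.5 kcal/mol, is outside the margin.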